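A: The forecaster saw the drawn structures and the list of changing bonds, and not one number from the calculation. The step as drawn is `C1(=N\CCC)/N(C(/C(S1)=C/c1cc([c:3]([O-:2])cc1)Cl)=O)C1CC1.[CH3:9][Cl:1]>>Clc1cc(/C=C2/C(N(/C(S2)=N/CCC)C2CC2)=O)cc[c:3]1[O:2][CH3:9].[Cl-:1]`.

B: What changes in that drawing?

A: O2-C9 forms and C9-Cl1 breaks. O2 carries the negative charge and sits on the ring carbon C3, and the neighbouring ring carbon bears a chlorine. C9 carries three hydrogens and Cl1. In kind, the step is a substitution of halide by an aryloxide.

B: How did the forecaster picture it?

A: The forecaster pictured a backside attack of O2 on C9 opposite Cl1. It reasoned that the barrier would be the full central barrier of the displacement.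

B: What did it make of O2?

A: The forecaster judged O2 an unusually poor nucleophile for an oxyanion. It reasoned that the charge on O2 would be spread into the ring and through the vinyl bridge onto the carbonyl. The forecaster thought that the chlorine would lower the basicity of the oxygen.

B: Does that bear on the barrier?

A: The forecaster expected this anion to sit higher than plain phenoxide because the transition state would have to pull charge back onto the oxygen and the departing chlorine. It argued that a diffuse charge would give less electrostatic help.

B: And the geometry?

A: The forecaster reasoned that the driving force would be smaller than for a localized oxyanion. It concluded that the transition state should be fairly central and not very early, with C9-Cl1 stretched and O2-C9 partly formed.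

B: Now the calculation. What is the barrier?

A: The neural network potential OrbMol v2 provided geometries and energies. The scale is gas-phase electronic energy, from the partners' complex, if nothing else is said. The computation gives a 20.3 kcal/mol barrier. The blind forecast of 21.0 kcal/mol for the barrier lies 0.7 kcal/mol over the calculated value. A single starting conformer underlies the barrier.

B: What do the bonds look like at the saddle point?

A: Bond orders (Wiberg) and charges were taken from GFN2-xTB. The saddle point carries a bond order of 0.39 for O2-C9 in the transition structure and a bond order of 0.49 for C9-Cl1. On the ring side, the same structure has a bond order of 1.39 for C3-O2.

B: Give me the lengths, beginning with the bond to chlorine.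

A: The reactant has C9-Cl1 at 1.80 Å at the path's start, and the saddle point has C9-Cl1 of length 2.27 Å in the transition state. The forecast of 2.21 Å for C9-Cl1 is 0.06 Å shorter than the calculated value.

B: And O2-C9?

A: The product has O2-C9 at 1.44 Å at the path's product end, and the saddle point has O2-C9 measuring 1.95 Å in the transition structure. The forecast of 1.95 Å for O2-C9 is exactly the calculated value. The potential imitates ωB97M-V in def2-TZVPD.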